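The forecaster thought first of a four-membered ring closed by two double bonds meeting side on, and it reasoned that such a closure should be orbitally unfavourable whatever the substituents. Let us put the molecules on the board before we go on: partner A is `C/[CH:6]=[CH:2]\N`, which bears C2 and C6, and partner B is `[H]/[N:9]=[CH:5]\O`, which bears C5 and N9. As drawn, C2 carries the amino group and C6 the methyl group, while C5 carries the hydroxyl group and N9 a hydrogen. Two new bonds are needed, C2-C5 forms and C6-N9 forms, and the product `CC1NC(O)C1N` is a saturated ring of four atoms.

We follow the reasoning further. The forecaster argued that the amino group would push density toward C6, and it thought that C5 should be the natural electrophilic site. To the forecaster the pairing that is asked for here would therefore be the less favourable one. It reasoned that both heteroatom substituents should feed into their own double bonds, so that polar help would be damped. From this the forecaster concluded that the barrier should lie clearly above that of a well-matched polar cycloaddition. For the geometry, the forecaster expected the carbon-carbon contact to be the tighter of the two, since it thought the overlap would be best between the two carbons. The carbon-nitrogen contact was expected to be considerably longer. With both double bonds disturbed, the forecaster judged that the transition state would be central.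

Now we turn to the optimised saddle point, where the reacting atoms form a ring of four atoms. We take the carbon-carbon contact, for which the calculation finds a C2-C5 distance of 2.08 Å at the transition state. The forecast of 2.05 Å for C2-C5 is 0.03 Å shorter than the calculated value and counts as a hit. Across the ring, the computed structure has a C6-N9 distance of 2.06 Å. On that second contact, the forecast of 2.25 Å for C6-N9 is 0.19 Å longer than the calculated value.

How far along are the bonds at this point? We need a convention here: the charges are IAO charges and the bond orders are of Wiberg's kind, in the IAO basis, at B3LYP-D3(BJ)/def2-SVP. With that fixed, the two forming bonds have made 38% of their change in bond order on average at the transition state. The two original double bonds appear as C2-C6 with a bond order of 1.20 and C5-N9 with a bond order of 1.30. As for where the saddle point sits on the path, the blind forecast that the transition state would be central does not hold: the transition state is early.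

That leaves the height of the climb. One more convention for the board: energies are given in electronic energy at ωB97M-V/def2-TZVP//B3LYP-D3(BJ)/def2-SVP in the gas phase, unless something else is named, and a barrier is counted from the separated molecules. The computed result for this closure is a barrier in electronic energy above the separated molecules at ωB97M-V/def2-TZVP//B3LYP-D3(BJ)/def2-SVP in the gas phase that comes to 66.5 kcal/mol. Set beside it, the blind forecast of 40.0 kcal/mol for the barrier in electronic energy above the separated molecules at ωB97M-V/def2-TZVP//B3LYP-D3(BJ)/def2-SVP in the gas phase lies 26.5 kcal/mol under the calculated value.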